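`CC(C)[C:3]#[N+:8][O-:6].Fc1cc(F)cc([C:7]#[N:2])c1`

The ring in which the bonds change at the saddle point holds five atoms, C3, N8, O6, C7 and N2, and they come from the two partners of the reaction `CC(C)[C:3]#[N+:8][O-:6].Fc1cc(F)cc([C:7]#[N:2])c1>>CC(C)[c:3]1[n:8][o:6][c:7](-c2cc(F)cc(F)c2)[n:2]1`. C3, N8 and O6 form a chain in `CC(C)[C:3]#[N+:8][O-:6]`: C3 carries the isopropyl group, N8 the formal positive charge and O6 the formal negative charge. C7 and N2 are the cyano group of `[N:2]#[C:7]c1cc(F)cc(F)c1`, with C7 attached to the difluorophenyl ring. The step drawn here, read from left to right, is a 1,3-dipolar cycloaddition of a nitrile oxide to a cyano group. Two bonds form, C3-N2 and O6-C7, and each end of the chain is thereby joined to one end of the cyano group. On the left of the drawing, C3-N8 and N2-C7 are triple bonds; on the right, both stand inside the ring of the product, `CC(C)c1noc(-c2cc(F)cc(F)c2)n1`.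

The saddle point of this step and the minima on both sides were optimised at B3LYP-D3(BJ)/def2-SVP. The other levels discussed here are each a single point on those geometries. Three questions are open. How high is the barrier at each level? How far does each value lie from the one at the level of the geometry? And what does each level give for the reaction energy?

Unless the sentence names something else, read every energy as electronic energy at B3LYP-D3(BJ)/def2-SVP in the gas phase and every barrier as measured from the separated molecules. For this step, the calculation gives a barrier of 7.9 kcal/mol in electronic energy above the separated molecules at B3LYP-D3(BJ)/def2-SVP in the gas phase. The two sides of the reaction are separated by a reaction energy that comes to -59.4 kcal/mol in electronic energy between the separate, relaxed molecules of the two sides at B3LYP-D3(BJ)/def2-SVP in the gas phase.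

The next level differs from that of the geometry in the basis set alone. It yields a barrier of 11.0 kcal/mol in electronic energy above the separated molecules at B3LYP-D3(BJ)/def2-TZVP//B3LYP-D3(BJ)/def2-SVP in the gas phase. From B3LYP-D3(BJ)/def2-SVP to B3LYP-D3(BJ)/def2-TZVP//B3LYP-D3(BJ)/def2-SVP the barrier, counted from the separated molecules, rises by 3.1 kcal/mol; both barriers are in electronic energy in the gas phase. For the whole reaction, this single point has a reaction energy that comes to -52.8 kcal/mol in electronic energy between the separate, relaxed molecules of the two sides at B3LYP-D3(BJ)/def2-TZVP//B3LYP-D3(BJ)/def2-SVP in the gas phase.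

Then comes a level with the basis set of the geometry and another functional. The saddle point now stands at a barrier of 8.1 kcal/mol in electronic energy above the separated molecules at PBE0-D3(BJ)/def2-SVP//B3LYP-D3(BJ)/def2-SVP in the gas phase. From B3LYP-D3(BJ)/def2-SVP to PBE0-D3(BJ)/def2-SVP//B3LYP-D3(BJ)/def2-SVP the barrier, counted from the separated molecules, moves by 0.2 kcal/mol: the two values count as about the same; both barriers are in electronic energy in the gas phase. The two sides are now separated by a reaction energy that comes to -67.5 kcal/mol in electronic energy between the separate, relaxed molecules of the two sides at PBE0-D3(BJ)/def2-SVP//B3LYP-D3(BJ)/def2-SVP in the gas phase.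

The remaining level differs from that of the geometry in both functional and basis set. Its single point on the saddle point yields a barrier of 11.2 kcal/mol in electronic energy above the separated molecules at M06-2X/6-31G(d)//B3LYP-D3(BJ)/def2-SVP in the gas phase. For the whole reaction, it has a reaction energy that comes to -65.8 kcal/mol in electronic energy between the separate, relaxed molecules of the two sides at M06-2X/6-31G(d)//B3LYP-D3(BJ)/def2-SVP in the gas phase. From B3LYP-D3(BJ)/def2-SVP to M06-2X/6-31G(d)//B3LYP-D3(BJ)/def2-SVP the barrier, counted from the separated molecules, rises by 3.3 kcal/mol; both barriers are in electronic energy in the gas phase.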